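Let us begin with what the forecaster could see, and what not. It had the structures, the bonds that change, the level, the medium and the question asked, which is what you have now; it saw no number from the calculation. The reaction as drawn is `C[C@:7](Oc1ccccc1)([N@H+:1]1CCC[C@@H]1C1(C(=O)O)CCC1)[O-:11].[O:6]=[c:10]1cccc[nH:5]1>>c1c(O[C@@:7](C)([N:1]2CCC[C@@H]2C2(C(=O)O)CCC2)[OH:11])cccc1.c1c[n:5][c:10](cc1)[OH:6]`.

The step is a proton relay through 2-pyridone which converts a zwitterionic tetrahedral adduct into the neutral one.

What can you read off the drawing? C7 carries a methyl group, a phenoxy group, N1 and O11. N1 sits in a five-membered ring and bears H1 and a formal positive charge, while O11 bears a formal negative charge. In the pyridone, H5 sits on N5 and O6 is double-bonded to C10. Two bonds form, O11-H5 and H1-O6, and two break, N1-H1 and N5-H5.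

What would the forecaster make of this? The forecaster reasoned that charge separation across the adduct would be very costly in the gas phase. The forecaster judged the alkoxide on O11 to be an extremely strong base and the ammonium on N1 a rather strong acid. Neutralising both charges should release a lot of energy, even after paying for what the forecaster mistook for the less favourable tautomer of the pyridone; in the gas phase the hydroxy form is in fact slightly the more stable. The forecaster reasoned that this release would keep the barrier down. It expected the main cost to be shortening the two weak contacts and reorganising the bonding of the pyridone.

And the two new bonds? The forecaster assumed that the alkoxide would be the stronger driving partner. H5 should be transferred further than H1 in the transition structure. The forecaster expected O6 to become more basic as the pyridone loses H5. It expected H1 to sit mainly on N1 in the transition structure, with its bond stretched towards O6. That should leave H1-O6 the longer of the two distances.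

Now for the calculation.

Behind both energies and geometries stands a neural network potential, OrbMol v2. The scale is gas-phase electronic energy, from the starting minimum; at the reactant end the molecules lie together as one complex.

How high is the climb? The calculation returns a barrier that comes to 3.9 kcal/mol. The blind guess of 3.0 kcal/mol for the barrier turned out 0.9 kcal/mol too low. Next comes a reaction energy of -1.9 kcal/mol between the path's two minima, where the products lie together as one complex. At this level, and between these minima, less energy is released than the forecaster expected. A single arrangement and conformer of the partners was followed, and a lower one is not ruled out.

What about the geometry? Take the two pictures on either side of the saddle point. The reactants have N1-H1 at 1.04 Å at the reactant end of the path and N5-H5 measuring 1.06 Å at the start of the path. The products have O11-H5 measuring 0.99 Å at the path's end and H1-O6 measuring 1.00 Å at the product end of the path.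

Now look at the transition state itself, beginning with the two bonds that break. N5-H5 in the transition state, 1.36 Å, is longer than N1-H1, 1.09 Å. The bond orders are Wiberg's, computed with GFN2-xTB. Those two bonds show an N1-H1 bond order of 0.72 at the saddle and an N5-H5 bond order of 0.34. Two carbon-oxygen bonds belong in the same picture, with a C7-O11 bond order of 1.13 and an O6-C10 bond order of 1.38.

What do the two new bonds look like there? The computed structure has an O11-H5 bond order of 0.52 and an H1-O6 bond order of 0.17. Its geometry has O11-H5 at 1.14 Å in the transition state. The guess of 1.17 Å for O11-H5 came out 0.03 Å too long. And on the side of O6, you find H1-O6 measuring 1.52 Å at the saddle. The forecast of 1.40 Å for H1-O6 lay 0.12 Å too short. The potential mimics ωB97M-V in def2-TZVPD. The energy of the saddle point was lowered by three tenths of a kcal/mol, to agree with DFT on related steps. Zero-point energy is left out of the electronic energies, while a hydrogen moves in this step.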